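`Cl[C:2]#[N+:9][N-:6]c1ccccc1.C[CH:4]=[CH2:3]`

One group is exchanged between the two reactions: the methyl group on C4 of the alkene `[CH2:3]=[CH:4]C` gives way to the trifluoroacetyl group on C4 of the alkene `C=CC(=O)C(F)(F)F`. Everything else stays as it was. The partner `Cl[C:2]#[N+:9][N-:6]c1ccccc1`, with its chlorine on C2 and its phenyl group on N6, is common to both reactions. Each reaction closes a five-membered ring, `C[C@@H:4]1[CH2:3][N:6](c2ccccc2)[N:9]=[C:2]1Cl` in the methyl member and `O=C([C@@H:4]1[CH2:3][N:6](c2ccccc2)[N:9]=[C:2]1Cl)C(F)(F)F` in the trifluoroacetyl member, and in both products C2 keeps its chlorine and N6 its phenyl group.

The varied group sits directly on an atom that gains a bond: C4 is one end of the new bond C2-C4. Its neighbour C3, the methylene end of the alkene, is one end of the new bond N6-C3. Three questions are open. How high is the barrier in each member? How do the two new bonds stand against each other at the transition state? Which atoms of the alkene carry a difference in charge there?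

For the energies, the level is ωB97M-V/def2-TZVP//B3LYP-D3(BJ)/def2-SVP in the gas phase and the energies are given in electronic energy, unless something else is named; a barrier is counted from the separated molecules. In the calculation, going from the methyl member to the trifluoroacetyl member lowers the barrier in electronic energy above the separated molecules at ωB97M-V/def2-TZVP//B3LYP-D3(BJ)/def2-SVP in the gas phase by 5.4 kcal/mol, from 4.2 kcal/mol to -1.2 kcal/mol. Computed on the same structures, the barrier in electronic energy above the separated molecules at B3LYP-D3(BJ)/def2-SVP in the gas phase for the trifluoroacetyl member, -5.9 kcal/mol, is lower than that for the methyl member, 0.2 kcal/mol.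

Now the two transition states, side by side. Charges are IAO charges and bond orders are Wiberg bond orders in the IAO basis, at B3LYP-D3(BJ)/def2-SVP. As for their place on the path, the transition state is early in both members. Which of the two new bonds has come further in the trifluoroacetyl member? The calculation finds that at the transition state of the trifluoroacetyl member, N6-C3 and C2-C4 are about equally far along. Across the pair, the two members are about the same in the mean share of their change in bond order that the two forming bonds have made, the charge on C2, the charge on N6 and the synchronicity, all at the transition state. At the end of the step, the reaction energy in electronic energy between the separate, relaxed molecules of the two sides at ωB97M-V/def2-TZVP//B3LYP-D3(BJ)/def2-SVP in the gas phase for the methyl member, -76.4 kcal/mol, is lower than that for the trifluoroacetyl member, -71.4 kcal/mol.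

The two carbon atoms of the alkene remain. At C4, the atom that carries the varied group, the charge on C4 at the transition state of the methyl member, -0.11 e, is more positive than that at the transition state of the trifluoroacetyl member, -0.20 e. At its neighbour, the charge on C3 at the transition state of the methyl member, -0.29 e, is more negative than that at the transition state of the trifluoroacetyl member, -0.24 e.

Does the charge on C3 go along with the barrier in this pair?

In this pair the lower barrier in electronic energy above the separated molecules at ωB97M-V/def2-TZVP//B3LYP-D3(BJ)/def2-SVP in the gas phase goes with the less negative charge on C3 at the transition state.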